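The forecaster could see the structures and the bonds that change, and it could see no number of the calculation. The reaction as drawn is `c1ccccc1/[CH:1]=[CH:6]/C(OC[C@]1(C)C(=O)C=CC1)=O.[CH:9]1=[CH:5]C[CH:7]=[CH:2]1.C1CC(CCC1)NC(Nc1cc(cc(C(F)(F)F)c1)C(F)(F)F)=S>>C1(=O)C=CC[C@@]1(COC([C@@H:6]1[C@@H:1](c2ccccc2)[C@H:7]2[CH:2]=[CH:9][C@@H:5]1C2)=O)C.c1c(C(F)(F)F)cc(cc1C(F)(F)F)NC(NC1CCCCC1)=S`. This is a Diels-Alder reaction of an unsaturated carbonyl compound with a thiourea or squaramide beside it. In the drawing, C1 carries the phenyl ring and C6 carries the ester group, while C7 and C5 are the two ends of the diene in the cyclopentadiene. C1-C7 and C6-C5 are the two bonds that form, and the aryl cyclohexyl thiourea stands unchanged on both sides.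

How high should the barrier be? The forecaster thought the alkene only moderately activated. It reasoned that one ester group withdrew electron density and that the phenyl group on C1 donated into the alkene. It also reasoned that conjugation between the ring and the double bond would be lost as C1 pyramidalised. A thiourea sitting on the ester group should polarise the alkene and bring the barrier down modestly. The forecaster assumed that the partners would lie associated before reaction, and it expected a barrier counted from there to be somewhat higher than one counted from separated partners.

Which forming bond should be the shorter? The forecaster reasoned that the ester group made C1 the more electrophilic end of the alkene because the largest coefficient of the acceptor orbital lay there. Polarisation by the thiourea should add to this effect. The forecaster thought that the phenyl group on C1 would counter it somewhat. The forecaster concluded that C1-C7 would be the shorter forming bond and C6-C5 the longer one at the transition state.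

The neural network potential OrbMol v2 produced both energies and geometries. The potential approximates ωB97M-V with def2-TZVPD. Geometries and energies both include a correction from a small network trained on related steps at the potential's target DFT level. Energies are gas-phase electronic energy, measured from the starting minimum; at the start of the path the molecules form a single complex.

The height of the barrier comes first. The calculation finds an activation barrier of 18.6 kcal/mol. The blind guess of 21.0 kcal/mol for the barrier lies 2.4 kcal/mol over the calculated value. Just one starting conformer and arrangement of the partners was followed.

What does the step yield overall? The two sides of the arrow differ by a -20.3 kcal/mol reaction energy, between the two end minima, where the products stay together as one complex.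

How far have the bonds changed at the saddle point? Bond orders are of Wiberg's kind, by GFN2-xTB. The two new bonds appear there as C1-C7 with a bond order of 0.35 at the transition state and C6-C5 with a bond order of 0.27. The alkene of the substrate has C6-C1 with a bond order of 1.40. Within the diene, the same picture holds C7-C2 with a bond order of 1.44, C2-C9 with a bond order of 1.40 and C9-C5 with a bond order of 1.48.

That leaves the distances. The product has C1-C7 at 1.57 Å at the path's end and C6-C5 measuring 1.58 Å at the path's end. The optimised transition state has a C1-C7 separation of 2.14 Å. The forecast of 2.15 Å for C1-C7 is 0.01 Å longer than the calculated value. For the other new bond, the saddle point shows C6-C5 at 2.27 Å in the transition state. The forecast of 2.38 Å for C6-C5 is 0.11 Å longer than the calculated value. A hydrogen bond that is not drawn joins a hydrogen on nitrogen of the aryl cyclohexyl thiourea to a carbonyl oxygen at all three points. The carbonyl group on the alkene lies away from the diene (exo), and the other approach is not told here.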